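Student: How high is the barrier when `[CH2:9]=[CH2:1]` meets `CN[CH:5]([NH2:7])[NH:4]C`, and how far does that number differ from level to level?

Tutor: Start with the bonds. C9-H7 and C1-N4 have to form, while H7-N7 and N4-C5 have to break. C5-N7 rises to a double bond, and C1-C9 drops to a single bond. Now read that on the drawings. The two carbons C1 and C9 are the ends of the double bond. C5 is the central carbon of the partner, and it carries three nitrogens: N7, N4 and a further methylamino nitrogen. H7 leaves N7 and ends up on C9, which becomes a methyl end. N4 keeps its methyl group and passes from C5 to C1. The products are `[CH3:9][CH2:1][NH:4]C` and `[H]/[N:7]=[CH:5]\NC`. All of these changes belong to the same step, and at the saddle point the reacting atoms C1, C9, H7, N7, C5 and N4 form a ring of six atoms.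

The saddle point and the minima on both sides were optimised at B3LYP-D3(BJ)/def2-SVP, and each other level is a single point on those structures. So what is open? How high does the saddle point stand above the two molecules, what is the energy between the two sides, and how far do these numbers differ at the other levels?

Energies are given in electronic energy at B3LYP-D3(BJ)/def2-SVP in the gas phase, unless something else is named, and a barrier is counted from the separated molecules. For this step the calculation finds a barrier in electronic energy above the separated molecules at B3LYP-D3(BJ)/def2-SVP in the gas phase that comes to 43.7 kcal/mol. Between the two sides it has a -13.7 kcal/mol reaction energy in electronic energy between the separate, relaxed molecules of the two sides at B3LYP-D3(BJ)/def2-SVP in the gas phase.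

Next comes the level that carries no dispersion term, B3LYP/def2-SVP. Its single point yields a barrier in electronic energy above the separated molecules at B3LYP/def2-SVP//B3LYP-D3(BJ)/def2-SVP in the gas phase that comes to 51.4 kcal/mol. For the two sides it yields a -14.8 kcal/mol reaction energy in electronic energy between the separate, relaxed molecules of the two sides at B3LYP/def2-SVP//B3LYP-D3(BJ)/def2-SVP in the gas phase. At B3LYP-D3(BJ)/def2-SVP, in electronic energy, the D3(BJ) dispersion term lowers the barrier, counted from the separated molecules, by 7.8 kcal/mol.

One level remains, and it has another functional and another basis set. On the saddle point, the computed result is a barrier in electronic energy above the separated molecules at M06-2X/def2-TZVP//B3LYP-D3(BJ)/def2-SVP in the gas phase that comes to 46.8 kcal/mol. The two sides stand at a -11.7 kcal/mol reaction energy in electronic energy between the separate, relaxed molecules of the two sides at M06-2X/def2-TZVP//B3LYP-D3(BJ)/def2-SVP in the gas phase. Set against B3LYP-D3(BJ)/def2-SVP, M06-2X/def2-TZVP//B3LYP-D3(BJ)/def2-SVP raises the barrier, counted from the separated molecules, by 3.2 kcal/mol, both in electronic energy in the gas phase.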